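The bicyclic reactant `C[C:6]1=[C:5](C#N)[C@@:10]2(Cl)[CH:9]=[CH:7][C@@H:4]1[CH2:8][CH2:3]2` carries its substituents on and beside the atoms that react. Chlorine sits on the bridgehead C10, which is bonded to the bridge carbon C3; the other bridgehead, C4, bears a hydrogen and is bonded to the bridge carbon C8. The cyano group stands on C5, next to C10, and the methyl group stands on C6, next to C4. C3 and C8 are methylene carbons joined to each other, and C9 and C7 share the remaining ring double bond.

The step as drawn is `C[C:6]1=[C:5](C#N)[C@@:10]2(Cl)[CH:9]=[CH:7][C@@H:4]1[CH2:8][CH2:3]2>>C[c:6]1[cH:4][cH:7][cH:9][c:10](Cl)[c:5]1C#N.[CH2:8]=[CH2:3]`. The step drawn here, read from left to right, is a retro-Diels-Alder loss of an alkene from a bicyclooctadiene to an arene. C10-C3 and C4-C8 break, and C3 and C8 leave as ethylene; the rest of the bicycle becomes an arene with its chlorine, cyano and methyl groups on adjacent ring carbons.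

From the structures the forecaster reasoned that the two bonds would stretch together. It argued that the forming arene should ease the barrier, and it expected the substituents to change that only slightly. The forecaster judged that the gain from the new arene ring should exceed the cost of the two broken bonds, so that the reaction would run downhill.

A scale comes first: energies are given in electronic energy at ωB97M-V/def2-TZVP//B3LYP-D3(BJ)/def2-SVP in the gas phase and a barrier is counted from the reactant at its lowest located minimum, unless something else is named. The calculation finds a 37.6 kcal/mol barrier at ωB97M-V/def2-TZVP//B3LYP-D3(BJ)/def2-SVP in the gas phase, in electronic energy, above the reactant at its lowest located minimum. The blind forecast of 33.0 kcal/mol for the barrier in electronic energy above the reactant at its lowest located minimum at ωB97M-V/def2-TZVP//B3LYP-D3(BJ)/def2-SVP in the gas phase lies 4.6 kcal/mol under the calculated value.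

Next in the sequence of energies stands a 34.9 kcal/mol barrier at ωB97M-V/def2-TZVP//B3LYP-D3(BJ)/def2-SVP in the gas phase, in electronic energy with zero-point energy, above the reactant at its lowest located minimum. Then comes a 35.3 kcal/mol barrier at ωB97M-V/def2-TZVP//B3LYP-D3(BJ)/def2-SVP in the gas phase, in enthalpy, above the reactant at its lowest located minimum. Free energy brings a 34.4 kcal/mol barrier at ωB97M-V/def2-TZVP//B3LYP-D3(BJ)/def2-SVP in the gas phase, in free energy (harmonic, 1 atm), above the reactant at its lowest located minimum. Taken as a shift, going from electronic energy to free energy (harmonic, 1 atm) at B3LYP-D3(BJ)/def2-SVP in the gas phase lowers the barrier, counted from the reactant at its lowest located minimum, by 3.2 kcal/mol.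

The treatment of low modes after Grimme gives each vibration an entropy between that of a harmonic oscillator and that of a free rotor, closer to the rotor the softer the vibration, while zero-point energy and enthalpy stay harmonic. With that treatment the saddle point stands at a 34.5 kcal/mol barrier at ωB97M-V/def2-TZVP//B3LYP-D3(BJ)/def2-SVP in the gas phase, in free energy (low modes after Grimme, 1 atm), above the reactant at its lowest located minimum. Changing the standard state gives a 34.4 kcal/mol barrier at ωB97M-V/def2-TZVP//B3LYP-D3(BJ)/def2-SVP in the gas phase, in free energy (harmonic, 1 M), above the reactant at its lowest located minimum. The same change on the Grimme count gives a 34.5 kcal/mol barrier at ωB97M-V/def2-TZVP//B3LYP-D3(BJ)/def2-SVP in the gas phase, in free energy (low modes after Grimme, 1 M), above the reactant at its lowest located minimum.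

The count can also start from a zero of its own, and from there the calculation has a 37.6 kcal/mol barrier at ωB97M-V/def2-TZVP//B3LYP-D3(BJ)/def2-SVP in the gas phase, in electronic energy, above the minimum at the reactant end of the path.

The step leads on to its products. The path ends with a reaction energy of 2.2 kcal/mol at ωB97M-V/def2-TZVP//B3LYP-D3(BJ)/def2-SVP in the gas phase, in electronic energy, between the minima at the two ends of the path. The geometry's own method gives a reaction energy of -2.7 kcal/mol at B3LYP-D3(BJ)/def2-SVP in the gas phase, in electronic energy, between the minima at the two ends of the path. The separated products show a reaction energy of 5.7 kcal/mol at ωB97M-V/def2-TZVP//B3LYP-D3(BJ)/def2-SVP in the gas phase, in electronic energy, between the separate, relaxed molecules of the two sides. The blind forecast of -30.0 kcal/mol for the reaction energy in electronic energy between the separate, relaxed molecules of the two sides at ωB97M-V/def2-TZVP//B3LYP-D3(BJ)/def2-SVP in the gas phase lies 35.7 kcal/mol under the calculated value.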